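`COC(=O)[N-:8]/[N+:1](C)=[N:5]/C.C/[CH:7]=[CH:4]\C`

Which bonds change when this azimine meets this alkene, and what does the barrier of the step come to? As drawn, a methoxycarbonyl group sits on N8, one methyl group on N1, another on N5, and one methyl group and one hydrogen on each of C7 and C4, in the reaction `COC(=O)[N-:8]/[N+:1](C)=[N:5]/C.C/[CH:7]=[CH:4]\C>>COC(=O)[N:8]1[N:1](C)[N:5](C)[C@H:7](C)[C@@H:4]1C`. The step drawn here, read from left to right, is a 1,3-dipolar cycloaddition of an azimine to an alkene.

The azimine `C/[N:5]=[N+:1](\C)[N-:8]C(=O)OC` is an open chain of three nitrogen atoms, N8, N1 and N5, and it is neutral overall. N8, at one end of the chain, bears the formal negative charge and is joined to the carbonyl carbon of the methoxycarbonyl group. N1, in the middle, bears the formal positive charge; a single bond joins it to N8 and a double bond joins it to N5. N5, at the other end, carries no formal charge. The alkene `C/[CH:7]=[CH:4]\C` is a chain of four carbon atoms, with its two methyl groups cis on the double bond between C7 and C4.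

Two bonds form, N5-C7 and N8-C4, each between an end of the nitrogen chain and an alkene carbon. N5-N1 drops to a single bond, and C7-C4 drops to a single bond. N1-N8 is drawn as a single bond on both sides of the arrow. At the saddle point the reacting atoms N8, N1, N5, C7 and C4 form a ring of five atoms, and the shape is exo.

The product `COC(=O)[N:8]1[C@@H:4](C)[C@@H:7](C)[N:5](C)[N:1]1C` has a saturated ring of five atoms, three of nitrogen and two of carbon, closed by the two new carbon-nitrogen bonds. The formal charges on N8 and N1 are gone, N5 now bears three single bonds, and C7 and C4 are stereocentres, each bearing a hydrogen, a methyl group and a ring nitrogen.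

The geometries come from B3LYP-D3(BJ)/def2-SVP; the barriers, electronic energies in the gas phase, count from the separated molecules. At M06-2X/def2-TZVP this step's barrier is 11.7 kcal/mol, at ωB97M-V/def2-TZVP 11.1 kcal/mol: a move by -0.6 kcal/mol. That move has a median of -0.6 kcal/mol in its class (154 steps computed alike) and runs from -1.4 kcal/mol to +0.2 kcal/mol in eight of ten: this step lies inside that span. A next step of this class computed alike: its barrier at M06-2X/def2-TZVP plus the class's median, give or take 0.8 kcal/mol, is what to expect at ωB97M-V/def2-TZVP: it held in eight of ten or more of these steps. Tried on this step: 11.1 kcal/mol expected, 11.1 kcal/mol found at ωB97M-V/def2-TZVP: off by 0.0 kcal/mol, inside the allowance.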